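A: On seeing `FC(F)(CO[C@:10]([O-:1])([C@@]12CCC[C@H]3C[C@@H](C1)CC[C@@H]23)[NH2+:9]CCC)F.[O:8]=[c:5]1cccc[nH:3]1>>C1[C@@H]2[C@H]3CCC[C@]2([C@@:10](OCC(F)(F)F)([NH:9]CCC)[OH:1])C[C@H](C3)C1.[OH:8][c:5]1[n:3]cccc1` the forecaster thought of the pyridone as a shuttle with two working sites.

B: What exactly is drawn?

A: The step is a proton relay by way of 2-pyridone that turns a zwitterionic tetrahedral adduct into the neutral one.

B: Which bonds change?

A: O1-H3 and H9-O8 form, while N9-H9 and N3-H3 break. The substrate has C10 bonded to O1, to N9, to the trifluoroethoxy oxygen and to a polycyclic carbon cage. N9 carries a positive formal charge and O1 a negative one. In the pyridone, N3 and O8 are both bonded to C5.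

B: What did the forecaster make of those charges?

A: The forecaster reasoned that an ammonium beside an alkoxide should sit very high in energy. The forecaster argued that neutralising those charges should make the transfer easy. The forecaster expected O1 to be strongly basic and H9 to be strongly acidic toward O8.

B: And the cost of getting over the barrier?

A: The forecaster assumed that only compression of the contacts and loss of the pyridone's amide-like arrangement would need paying for.

B: What should the transition state look like?

A: The forecaster reasoned that the strongest base and the most acidic partner should move first. H3 should be largely transferred to O1 at the transition state. The forecaster pictured transient pyridonate character pulling H9 from N9. H9 should be in flight at that point, with its distance to O8 clearly longer than a formed hydroxyl bond.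

B: What do the computed numbers rest on?

A: The source of both energies and geometries is OrbMol v2 (a neural network potential). Gas-phase electronic energy is meant, measured from the path's first minimum, where nothing else is named; in that minimum the molecules lie together as a single complex.

B: How high is the step?

A: The calculation returns a barrier that comes to 5.0 kcal/mol. The blind guess of 2.5 kcal/mol for the barrier was 2.5 kcal/mol too low. The path was traced from one starting conformer.

B: And the energy change across the step?

A: The step comes with a reaction energy of -2.8 kcal/mol between the two end minima, where the products stay together as one complex.

B: Take H3. What does the nitrogen side look like?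

A: The optimised structures show N3-H3 of length 1.05 Å at the start of the path and N3-H3 at 1.36 Å in the transition structure.

B: And the oxygen side?

A: There the geometries give an O1-H3 distance of 0.99 Å at the end of the path and O1-H3 at 1.14 Å at the saddle. The guess of 1.10 Å for O1-H3 was 0.04 Å too short.

B: What are the bond orders around that hydrogen?

A: The Wiberg bond orders were taken from GFN2-xTB. They stand at a bond order of 0.35 for N3-H3 in the transition state and a bond order of 0.52 for O1-H3.

B: And the carbon-oxygen bonds at O1 and O8?

A: The calculation assigns a bond order of 1.11 for O1-C10 and a bond order of 1.37 for O8-C5.

B: Now H9. How does N9 hold it?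

A: The computed geometries have N9-H9 at 1.04 Å at the start of the path and N9-H9 at 1.12 Å at the saddle point. Its bond orders are a bond order of 0.65 for N9-H9 and a bond order of 0.23 for H9-O8. N9-H9 at the saddle, 1.12 Å, is shorter than N3-H3, 1.36 Å.

B: And on O8?

A: The optimised structures give H9-O8 of length 1.00 Å at the path's end and H9-O8 at 1.44 Å at the saddle point. The guess of 1.35 Å for H9-O8 lay 0.09 Å too short. The potential imitates ωB97M-V/def2-TZVPD. The energy of the saddle point was lowered by three tenths of a kcal/mol, a shift fitted to DFT on like steps.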